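`[CH:8]#[N+:7][O-:4].c1coc([C:3]#[N:9])n1>>c1coc(-[c:3]2[o:4][n:7][cH:8][n:9]2)n1`

`Br[C:8]#[N+:7][O-:4].c1coc([C:3]#[N:9])n1>>Br[c:8]1[n:7][o:4][c:3](-c2ncco2)[n:9]1`

The two reactions drawn here belong to one class: read from left to right, each is a 1,3-dipolar cycloaddition of a nitrile oxide to a cyano group.

The single change between the two structures is the group on C8 of the nitrile oxide: the hydrogen member carries a hydrogen atom there, the bromo member a bromine atom. In each member the nitrile oxide is a chain of three atoms, C8, N7 and O4, with a triple bond C8-N7, a formal positive charge on N7 and a formal negative charge on O4. The partner of both is the same molecule, an oxazole ring bearing a cyano group on the ring carbon between the ring oxygen and the ring nitrogen; the cyano carbon is C3 and the cyano nitrogen is N9. Two new bonds form in both reactions: C8-N9 joins the carbon end of the nitrile oxide to the cyano nitrogen, and O4-C3 joins its oxygen end to the cyano carbon. No bond breaks as drawn; C8-N7 and N9-C3, triple in the reactants, stand in the new ring of the product. The changed group sits directly on C8, an atom that gains a bond. The products are oxadiazoles, whose ring of five atoms runs C3, O4, N7, C8, N9; C3 keeps the oxazole ring, and C8 keeps the changed group.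

The energies at both levels rest on the geometries optimised at B3LYP-D3(BJ)/def2-SVP; gaps of 1.0 kcal/mol or less are left uncalled; the zero of both barriers is the separated molecules; the kind of energy and the medium stay the same throughout: electronic energy, in the gas phase. The hydrogen member comes to a barrier of 12.6 kcal/mol at B3LYP-D3(BJ)/def2-SVP, the bromo member to one of 9.4 kcal/mol; the gap is 3.2 kcal/mol, and the lower barrier is the bromo member's. At B3LYP-D3(BJ)/def2-TZVP, the hydrogen member has a barrier of 14.4 kcal/mol and the bromo member one of 10.9 kcal/mol; the bromo member's is the lower by 3.5 kcal/mol. Between B3LYP-D3(BJ)/def2-SVP and B3LYP-D3(BJ)/def2-TZVP the two barriers move by +1.8 kcal/mol (the hydrogen member) and +1.5 kcal/mol (the bromo member); the gap, the bromo member's barrier less the hydrogen member's, goes from -3.2 kcal/mol to -3.5 kcal/mol: a move of 0.3 kcal/mol. Across 60 counted pairs of 45 reactions in this class, the sizes of the moves have these medians: 2.6 kcal/mol for a barrier, 0.3 kcal/mol for a gap; for eight of ten gaps the move is 0.6 kcal/mol or less; where the gap is called at B3LYP-D3(BJ)/def2-SVP, in 44 pairs, the order holds at B3LYP-D3(BJ)/def2-TZVP in 41, turns in none and is too close to call in 3; this pair is one of those counted. With a further pair of the class in view, the gap at B3LYP-D3(BJ)/def2-TZVP is estimated as the gap at B3LYP-D3(BJ)/def2-SVP, plus or minus 0.6 kcal/mol in eight cases of ten; a barrier by itself moves by 2.6 kcal/mol in the median, at least twice as far as a gap (0.3 kcal/mol); none of these numbers says how accurate either level is. With 0.3 kcal/mol, the move of this pair's gap lies within the allowance of 0.6 kcal/mol; the bromo member has the lower barrier at B3LYP-D3(BJ)/def2-SVP and at B3LYP-D3(BJ)/def2-TZVP alike: the order holds.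

How often such an estimate holds was counted on some computed cases of the class; for further cases it may hold less often.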